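In `C/[C:5](=[CH:8]/[C:6](c1ccoc1)=[O:2])[O:3][SiH:7](C)C>>C[C:5](/[CH:8]=[C:6](/c1ccoc1)[O:2][SiH:7](C)C)=[O:3]` the bond to be made is O2-Si7 and the bond to be broken is O3-Si7. As drawn, from left to right, this step is a 1,5-shift of a silyl group between the two oxygens of a silyl enol ether of a 1,3-dicarbonyl compound.

Read the left side from the methyl end. C5 carries a methyl group and O3, and it is double-bonded to C8. C8 carries one hydrogen and is joined by a single bond to C6. C6 is a carbonyl carbon: it is double-bonded to O2 and carries a furan ring, attached through a ring carbon that has no bond to the ring oxygen. O3 is singly bonded to C5 and to Si7, and Si7 carries two methyl groups and one hydrogen. As drawn, O3 and C6 stand on the same side of the double bond between C5 and C8. O2 has C6 as its one neighbour.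

The chain O2, C6, C8, C5, O3 links the two oxygens through three carbons, and Si7 passes from one end of that chain to the other. In the same step, four bonds of the chain change. C5-O3 rises to a double bond. C8-C5 drops to a single bond. C6-C8 rises to a double bond. O2-C6 drops to a single bond.

The product has its ketone at C5, which keeps the methyl group, and a silyl ether oxygen, O2, on C6, which keeps the furan ring. O2 and C5 stand on the same side of the new double bond. No bond of the furan ring changes, and both sides are neutral.

Both barriers are electronic energies in the gas phase, counted from the reactant at its lowest located minimum, on geometries from B3LYP-D3(BJ)/def2-SVP. 6.3 kcal/mol at B3LYP-D3(BJ)/def2-SVP, 5.9 kcal/mol at ωB97M-V/def2-TZVP: this step's barrier moves by -0.4 kcal/mol between the two. Its class, 49 steps computed alike, has a median of +0.1 kcal/mol for that change, with eight of ten from -0.5 kcal/mol to +0.5 kcal/mol: this step lies inside that span. A small median move, +0.1 kcal/mol: on a next step of this class computed alike allow for 0.6 kcal/mol around the barrier at B3LYP-D3(BJ)/def2-SVP with the median added: so near the sum came to the barrier at ωB97M-V/def2-TZVP in eight of ten or more of these steps. On this step itself 6.3 kcal/mol with the median added gives 6.4 kcal/mol, 0.5 kcal/mol from the 5.9 kcal/mol at ωB97M-V/def2-TZVP: within that allowance.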